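Let us put the step on the board: `ClC=[C:3]=[O:8].O=[C:2]=[CH:1]Br>>O=[C:2]1[O:8]/[C:3](=C/Cl)[C@@H:1]1Br`. We start with what sits where. In the left-hand molecule, C3 is the middle carbon of a cumulated unit: it is doubly bonded to O8 on one side and, on the other, to a carbon that carries the chlorine and a hydrogen. The chlorine therefore sits next to C3, and not on it. In the right-hand molecule the bromine sits directly on C1, beside a hydrogen, and C1 is doubly bonded to C2, which in turn holds a doubly bonded oxygen of its own.

Now we read across the arrow. C1-C3 forms and C2-O8 forms, two new bonds. C1-C2 drops to a single bond, and C3-O8 drops to a single bond. The product holds a four-membered ring of three carbons and one oxygen, and the chlorine-bearing carbon stays outside that ring, doubly bonded to C3.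

The step drawn here, read from left to right, is a [2+2] cycloaddition of two ketenes to a 4-alkylidene beta-lactone (the diketene type).

The saddle point and the minima on both sides were optimised at B3LYP-D3(BJ)/def2-SVP, and every other level we take up is a single point on those structures. That leaves us with open questions. How high is the barrier? How much energy separates the two sides of the arrow? And how far do those numbers differ from level to level?

One convention goes on the board before any energy: barriers are counted from the separated molecules; unless something else is named they are given in electronic energy, in the gas phase, at B3LYP-D3(BJ)/def2-SVP.

Our opening entry for the climb is a 14.1 kcal/mol barrier in electronic energy above the separated molecules at B3LYP-D3(BJ)/def2-SVP in the gas phase. Across the arrow, the calculation has a reaction energy of -36.4 kcal/mol in electronic energy between the separate, relaxed molecules of the two sides at B3LYP-D3(BJ)/def2-SVP in the gas phase.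

Next we keep the basis set and take away the dispersion term, which brings us to B3LYP/def2-SVP. Here the climb comes out as a 19.8 kcal/mol barrier in electronic energy above the separated molecules at B3LYP/def2-SVP//B3LYP-D3(BJ)/def2-SVP in the gas phase. The two sides of the arrow are separated by a reaction energy of -31.8 kcal/mol in electronic energy between the separate, relaxed molecules of the two sides at B3LYP/def2-SVP//B3LYP-D3(BJ)/def2-SVP in the gas phase. What does the dispersion term do to this barrier? At B3LYP-D3(BJ)/def2-SVP, in electronic energy, the D3(BJ) dispersion term lowers the barrier, counted from the separated molecules, by 5.6 kcal/mol.

Then we restore the dispersion term and change the basis set, which brings us to B3LYP-D3(BJ)/6-31G(d). The climb now stands at a 12.7 kcal/mol barrier in electronic energy above the separated molecules at B3LYP-D3(BJ)/6-31G(d)//B3LYP-D3(BJ)/def2-SVP in the gas phase. For the two sides of the arrow we write a reaction energy of -38.1 kcal/mol in electronic energy between the separate, relaxed molecules of the two sides at B3LYP-D3(BJ)/6-31G(d)//B3LYP-D3(BJ)/def2-SVP in the gas phase. Set beside our opening entry, going from B3LYP-D3(BJ)/def2-SVP to B3LYP-D3(BJ)/6-31G(d)//B3LYP-D3(BJ)/def2-SVP, in electronic energy in the gas phase, lowers the barrier, counted from the separated molecules, by 1.4 kcal/mol.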